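Which groups sit on the reacting atoms, and which sit next to them? The step as drawn is `Cl[C:10]1=[C:1](c2ccccc2)[O:8][C:6](=[O:2])[C:4]1=[O:5]>>[O+:2]#[C-:6].Cl[C:10]([C:1](c1ccccc1)=[O:8])=[C:4]=[O:5]`.

As drawn, from left to right, this step is a loss of carbon monoxide from a furan-2,3-dione to an alpha-oxoketene.

What stands at the reacting atoms? C6 is a carbonyl carbon, double-bonded to O2 and single-bonded to the ring oxygen O8. Its other neighbour, C4, is a ketone carbon bearing O5. Next to C4 stands C10, which carries the chlorine atom, and next to O8 stands C1, which carries the phenyl group. A double bond joins C10 and C1. The reactant's ring has five members, four carbons and one oxygen.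

What stands on the product side? There are two separate molecules. Carbon monoxide consists of C6 and O2 alone, with a formal positive charge on O2 and a formal negative charge on C6. The alpha-oxoketene is an open chain running from O5 through C4 and C10 to C1, with O8 on C1 as a ketone oxygen.

Which bonds are gone, and which are new? O8-C6 breaks, and C6-C4 breaks. O8-C1 rises to a double bond. C4-C10 rises to a double bond. C10-C1 drops to a single bond. C6-O2 is double in the reactant and triple in carbon monoxide.

The energies are electronic, in the gas phase; by reaction energy is meant the difference between the separate, relaxed molecules of the two sides; one set of geometries, optimised at B3LYP-D3(BJ)/def2-SVP, serves both levels. From B3LYP-D3(BJ)/def2-SVP to B3LYP-D3(BJ)/def2-TZVP this step's reaction energy goes from 29.1 kcal/mol to 21.2 kcal/mol; the shift is -7.9 kcal/mol. Within the class, over 350 counted steps, the shift has its median at -6.6 kcal/mol; -7.7 kcal/mol to -6.1 kcal/mol holds eight of ten; this step is among those counted and lies under that span. For a further step in this class, its reaction energy at B3LYP-D3(BJ)/def2-SVP less 6.6 kcal/mol stands for the one at B3LYP-D3(BJ)/def2-TZVP, with a margin of 1.1 kcal/mol (how far the span above reaches from its median); that margin is on the change of level alone. For this step the rule yields 29.1 kcal/mol less 6.6 kcal/mol, that is 22.5 kcal/mol, against 21.2 kcal/mol at B3LYP-D3(BJ)/def2-TZVP, 1.3 kcal/mol away, outside the margin.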